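Which groups sit at the reacting atoms of `C[C:7]1=[C:3](Cl)[C@@H:2]2CC[C@H:1]1[C:4]2=[O:9]>>C[C:7]1=[CH:1]CC[CH:2]=[C:3]1Cl.[C-:4]#[O+:9]`? C4 is a carbonyl carbon, double-bonded to O9 and single-bonded to C1 and C2. C1 and C2 each carry one hydrogen. Two methylene groups link them on one side. On the other side, C1 is bonded to C7, which bears a methyl group, and C2 is bonded to C3, which bears a chlorine atom. C3 and C7 are joined by a double bond.

As drawn, from left to right, this step is a cheletropic loss of carbon monoxide from a cyclic ketone to a diene.

What are the molecules on each side? The ketone `CC1=C(Cl)[C@@H]2CC[C@H]1C2=O` is bridged and bicyclic: the carbonyl group spans two opposite carbons of a six-membered ring. The product side holds two molecules: the diene `CC1=CCCC=C1Cl`, a six-membered ring with two double bonds, and carbon monoxide `[C-]#[O+]`.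

Which bonds are gone, and which are new? C2-C4 breaks and C1-C4 breaks. No bond forms between atoms that were apart. In the ring, C2-C3 rises to a double bond, C7-C1 rises to a double bond, and C3-C7 drops to a single bond.

What becomes of the carbonyl group? C4 and O9 are joined by a double bond in the ketone and by a triple bond in carbon monoxide, drawn with a formal negative charge on C4 and a formal positive charge on O9.

The geometries come from B3LYP-D3(BJ)/def2-SVP and stay the same at both levels; all energies are electronic energies in the gas phase; reaction energies are differences between the separate, relaxed molecules of the two sides. This step's reaction energy reads 11.8 kcal/mol at B3LYP-D3(BJ)/def2-SVP and 8.5 kcal/mol at ωB97M-V/def2-TZVP, a shift of -3.3 kcal/mol. Among the 454 steps counted for this class, the same change of level shifts the reaction energy by -4.6 kcal/mol in the median, by -6.5 kcal/mol to -3.4 kcal/mol in eight of ten; this step, one of those counted, lies over that span. Given a further step of the class, the reaction energy at ωB97M-V/def2-TZVP is estimated as the one at B3LYP-D3(BJ)/def2-SVP less 4.6 kcal/mol, usually to within 1.9 kcal/mol, that span's farthest reach from its median; such a margin covers the move from one level to the other and says nothing of the error left at the second. On this step: 11.8 kcal/mol less 4.6 kcal/mol gives 7.2 kcal/mol, against 8.5 kcal/mol at ωB97M-V/def2-TZVP; 1.3 kcal/mol apart, inside the margin; since the margin is the span's longer side, a step beyond the end nearer the median can still lie inside it.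

How often such an estimate holds was counted on some computed cases of the class; for further cases it may hold less often.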